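How high is the barrier of the step `c1ccc(S[C:5]([CH:3]=[CH2:2])=[CH2:9])cc1.FC(F)[CH:1]=[O:4]>>FC(F)[C@@H:1]1[CH2:9][C:5](Sc2ccccc2)=[CH:3][CH2:2][O:4]1`, and what does that number become as the kind of energy changes?

The phenylthio group sits on C5, an inner carbon of the diene, which is bonded to the methylene end C9 and to C3. The other methylene end, C2, is bonded to C3. The difluoromethyl group sits on C1, the aldehyde carbon, which carries O4. Two bonds form, C9-C1 and C2-O4, and the product holds a ring of six atoms. C5-C3 rises to a double bond. C9-C5, C3-C2 and C1-O4 each drop to a single bond.

The step drawn here, read from left to right, is a hetero-Diels-Alder reaction of a diene with a heterodienophile.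

From these structures one would expect a good electronic match between the partners. The forecaster reasoned that the sulfur lone pair should enrich the diene. The forecaster thought that the two fluorines should make C1 strongly electrophilic and lower the barrier. The forecaster assumed that lost diene conjugation should raise the barrier again. For the reaction energy, trading two pi bonds for two sigma bonds was expected to release energy strongly. The forecaster expected the strong carbon-oxygen double bond and lost conjugation at sulfur to offset part of that gain, but was mistaken about the sulfur, which is still conjugated with a double bond, C5-C3, in the product.

Unless something else is named, an energy here is an electronic energy at ωB97M-V/def2-TZVP on geometries from B3LYP-D3(BJ)/def2-SVP in the gas phase and a barrier is counted from the separated molecules. The path runs through an endo transition state, with the reacting atoms in a ring of six atoms. The calculation gives a 15.1 kcal/mol barrier at ωB97M-V/def2-TZVP//B3LYP-D3(BJ)/def2-SVP in the gas phase, in electronic energy, above the separated molecules. The blind forecast of 18.0 kcal/mol for the barrier in electronic energy above the separated molecules at ωB97M-V/def2-TZVP//B3LYP-D3(BJ)/def2-SVP in the gas phase proved 2.9 kcal/mol too high.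

The first correction leaves a 17.0 kcal/mol barrier at ωB97M-V/def2-TZVP//B3LYP-D3(BJ)/def2-SVP in the gas phase, in electronic energy with zero-point energy, above the separated molecules. The enthalpy of activation is the enthalpy of the saddle point minus that of the reactants, which is the electronic energy corrected for zero-point and thermal motion. Here the saddle point stands at a 16.1 kcal/mol barrier at ωB97M-V/def2-TZVP//B3LYP-D3(BJ)/def2-SVP in the gas phase, in enthalpy, above the separated molecules. The barrier, counted from the separated molecules, moves by 1.0 kcal/mol when enthalpy takes the place of electronic energy at B3LYP-D3(BJ)/def2-SVP in the gas phase: the two values count as about the same.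

Free energy comes next, with a 30.8 kcal/mol barrier at ωB97M-V/def2-TZVP//B3LYP-D3(BJ)/def2-SVP in the gas phase, in free energy (harmonic, 1 atm), above the separated molecules. The barrier, counted from the separated molecules, rises by 15.7 kcal/mol when free energy (harmonic, 1 atm) takes the place of electronic energy at B3LYP-D3(BJ)/def2-SVP in the gas phase. The treatment of the low modes leads to a 31.4 kcal/mol barrier at ωB97M-V/def2-TZVP//B3LYP-D3(BJ)/def2-SVP in the gas phase, in free energy (low modes after Grimme, 1 atm), above the separated molecules. The standard state is the remaining choice, and the harmonic treatment then stands at a 29.0 kcal/mol barrier at ωB97M-V/def2-TZVP//B3LYP-D3(BJ)/def2-SVP in the gas phase, in free energy (harmonic, 1 M), above the separated molecules. The same change in the Grimme treatment yields a 29.5 kcal/mol barrier at ωB97M-V/def2-TZVP//B3LYP-D3(BJ)/def2-SVP in the gas phase, in free energy (low modes after Grimme, 1 M), above the separated molecules.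

The step ends with a reaction energy of -30.4 kcal/mol at ωB97M-V/def2-TZVP//B3LYP-D3(BJ)/def2-SVP in the gas phase, in electronic energy, between the minima at the two ends of the path. A second level yields a reaction energy of -28.1 kcal/mol at B3LYP-D3(BJ)/def2-SVP in the gas phase, in electronic energy, between the minima at the two ends of the path. The separated partners give a reaction energy of -35.7 kcal/mol at ωB97M-V/def2-TZVP//B3LYP-D3(BJ)/def2-SVP in the gas phase, in electronic energy, between the separate, relaxed molecules of the two sides. The blind forecast of -24.0 kcal/mol for the reaction energy in electronic energy between the separate, relaxed molecules of the two sides at ωB97M-V/def2-TZVP//B3LYP-D3(BJ)/def2-SVP in the gas phase proved 11.7 kcal/mol too high.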